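Start with what stays put on both sides: the quinoline ring, the secondary amine with its phenyl-bearing alcohol arm, and both stereocentres of that tail come through untouched. Now the step itself: `[CoH:6]<-1(<-[CH2:5]=[CH:1]1C[C@@H](N[C@H](c1ccccc1)CO)c1ccc2ccccc2n1)(<-[C-:3]#[O+])(<-[C-]#[O+])<-[P:4](C)(C)C>>[Co:6]([C@H:1]([CH3:5])C[C@@H](N[C@H](c1ccccc1)CO)c1nc2c(cc1)cccc2)(<-[C-:3]#[O+])(<-[P:4](C)(C)C)<-[C-]#[O+]`

As drawn, the step is an insertion of an alkene into a cobalt-hydrogen bond that gives the branched alkyl. Arrows in the drawing mark atoms through which ligands lend electrons to the metal, and arrows from neighbouring carbons stand for one side-on hold. The origin of energies and geometries is a neural network potential, OrbMol v2; OrbMol v2 approximates ωB97M-V/def2-TZVPD, and a small network trained at this level on similar steps corrected geometries and energies alike.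

Okay, what sits on the metal? In the starting complex Co6 carries trimethylphosphine and two carbon monoxide ligands. H6 is bonded to Co6 as well, and C1-C5 is the alkene at the far end of the tail. C3 belongs to one carbonyl ligand, and P4 is the phosphorus of the phosphine. At the end C1 is the carbon on Co6, carrying C5 as a methyl group plus the methylene that leads to the quinoline-bearing carbon. Which atoms move? C5-H6 forms, and Co6-H6 and Co6-C5 pass into an agostic contact.

Now the things the drawing leaves open. Does the alkene need to turn first? At the start the alkene is already lined up with the bond from Co6 to H6. Where does the phosphine go? At the start P4 stands opposite H6 on Co6, and at the end it stands beside H6. Does the metal lose all contact with the new methyl group? At the end H6 and C5 are held by Co6 in an agostic contact, which the drawing leaves out. Which spin state are we on? The complex was treated as a singlet throughout. Any other ligand arrangements? Forms with the ligands rearranged were not computed. Any other sites on the tail? No other reactive group of the molecule was tested.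

On to the shape. How far has H6 travelled by the saddle point? C5-H6 passes from 1.61 Å at the transition state to 1.17 Å at the end. Co6-H6 passes from 1.47 Å at the start to 1.49 Å at the saddle point and to 1.75 Å at the end. Does Co6 keep its hold on C5? Co6-C5 is 2.19 Å at the start, 2.11 Å at the saddle and 2.20 Å at the end. What happens to the alkene and the new metal-carbon bond? C1-C5 goes from 1.36 Å through 1.40 Å at the saddle point to 1.50 Å, and Co6-C1 is 2.09 Å at the saddle point and 1.96 Å at the end. What does the four-atom core look like at the saddle point? The angle Co6-H6-C5 measures 86° at the saddle point, and at the transition state the angle C1-Co6-H6 comes to 88°. And the carbonyl ligand? At the start Co6-C3 is 1.76 Å, at the transition state 1.77 Å, at the end 1.78 Å.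

Last, the energies. Numbers mean gas-phase electronic energy, counted from the starting form. The forward step takes a climb of 2.4 kcal/mol to the saddle point. A single initial conformer underlies the barrier. Note down 5.9 kcal/mol for the reverse step too. Counted from the start, the final form is 3.5 kcal/mol lower. One barrier of the step, forward or back, is near the error of the method. The electronic energies contain no zero-point energy, while a hydrogen moves in this step. Which carbon ends on cobalt was set by the drawing and not found by the calculation.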